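The question: how does the step `C[C:8](C#N)=[N+:3]=[N-:6].FC(F)(F)[N:9]=[CH2:2]>>C[C@:8]1(C#N)[N:3]=[N:6][N:9](C(F)(F)F)[CH2:2]1` proceed, bond by bond, and how high is its barrier?

C8, the carbon end of the diazo unit, bears a methyl group and a cyano group. N3 is the middle atom of that unit and N6 its terminal nitrogen. In the imine, N9 bears a trifluoromethyl group, and C2 is a methylene end. Partner A is `C[C:8](C#N)=[N+:3]=[N-:6]`, which bears N3, N6 and C8, and partner B is `[CH2:2]=[N:9]C(F)(F)F`, which bears C2 and N9. As drawn, from left to right, this step is a 1,3-dipolar cycloaddition of a diazo compound to an imine.

C8-C2 forms, and N6-N9 forms. The new ring runs C8, N3, N6, N9, C2 and back to C8, so a ring of five atoms closes. C8 ends with four different neighbours: the methyl group, the cyano group, N3 and C2. C8-N3 drops to a single bond, and C2-N9 drops to a single bond. The drawing keeps a double bond between N3 and N6.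

Three things are open. How far has each new bond come at the saddle point? Do the two grow at one pace? Where on the path does that point lie? For the measure of these changes, by bond order is meant the Wiberg bond order in the IAO basis, by charge the IAO charge, at B3LYP-D3(BJ)/def2-SVP.

The optimised transition state has C8-C2 at 2.02 Å and N6-N9 at 2.24 Å at the transition state. The finished ring has a C8-C2 distance of 1.55 Å at the product end of the path and an N6-N9 distance of 1.38 Å. C8-C2 stands at 50% of its change in bond order at the transition state, while N6-N9 stands at 25% of its change in bond order. Along the path N6-N9 lags behind C8-C2. The bonds inside the two partners stand at a C8-N3 bond order of 1.09 at the transition state, a C2-N9 bond order of 1.46 and an N3-N6 bond order of 2.41. As for the position on the path, the two forming bonds have made 37% of their change in bond order on average. The saddle point is early, and along the path the bonds change in one stage.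

Which partner gives electrons as the bonds form? Of the two pairings of frontier orbitals, the gap from the HOMO of partner A to the LUMO of partner B at B3LYP-D3(BJ)/def2-SVP, 5.0 eV, is smaller than the gap from the HOMO of partner B to the LUMO of partner A at B3LYP-D3(BJ)/def2-SVP, 6.0 eV. Partner A holds -0.11 e on C8 at the reactant end of the path, then 0.01 e on C8 at the transition state. Partner B holds -0.04 e on C2 at the reactant end of the path, then -0.11 e on C2 at the transition state.

How high is the climb to this saddle point, and where does the step end? For the energies, unless something else is named, an energy here is a free energy (harmonic, 1 M) at ωB97M-V/def2-TZVP on geometries from B3LYP-D3(BJ)/def2-SVP in the gas phase, and a barrier is counted from the separated molecules. The calculation gives a barrier of 24.5 kcal/mol in free energy (harmonic, 1 M) above the separated molecules at ωB97M-V/def2-TZVP//B3LYP-D3(BJ)/def2-SVP in the gas phase. The step closes with a -10.0 kcal/mol reaction energy in free energy (harmonic, 1 M) between the separate, relaxed molecules of the two sides at ωB97M-V/def2-TZVP//B3LYP-D3(BJ)/def2-SVP in the gas phase.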